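Bonds to make and break in `O=[CH:3][CH2:4][C@H]1CO1>>[H][H].O=[C:3]=[CH:4][C@H]1CO1`: H3-H4 forms, C3-H3 breaks, C4-H4 breaks. The steps of its class are taken from two public data sets and computed anew: those in which the same pattern of bonds between the same elements forms, breaks and changes in order.

Now the reactant, atom by atom, for when I come back to this. It is an aldehyde carrying an epoxide on the carbon next to the carbonyl carbon. C3 is the aldehyde carbon: it bears the doubly bonded oxygen, H3 and C4. C4 is a methylene carbon: it bears H4, one further unnamed hydrogen, C3 and a carbon of the epoxide. The epoxide is a ring of three atoms, two carbons and one oxygen. Its carbon bonded to C4 is a stereocentre with one hydrogen of its own; its other carbon is a methylene group bonded to the ring oxygen. None of these ring atoms carries a label, and no ring bond changes in this step.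

Note the bookkeeping: one molecule goes in, two come out, and no other partner is drawn on either side. The two hydrogens that leave sit on neighbouring carbons, H3 on C3 and H4 on C4, one on each, and they leave as a single molecule of dihydrogen. C3-C4 rises to a double bond. At the saddle point C3, H3, H4 and C4 form a ring of four atoms.

The organic product is a ketene. New in it is the chain of two double bonds running from C4 through C3 to the oxygen: C3 now bears no hydrogen, and C4 bears its one unnamed hydrogen and the epoxide carbon. The epoxide ring and its stereocentre stand in the product as drawn in the reactant.

Barriers from the minimum at the reactant end of the path, in electronic energy, in the gas phase, on geometries optimised at B3LYP-D3(BJ)/def2-SVP. This step's barrier reads 78.2 kcal/mol at B3LYP/def2-SVP and 78.3 kcal/mol at B3LYP-D3(BJ)/def2-SVP, a move by +0.1 kcal/mol. For that change the class's median is -0.6 kcal/mol over 89 steps computed alike; eight of ten lie between -1.2 kcal/mol and -0.2 kcal/mol; this step lies over the upper end of that span. Add the class's median to a barrier at B3LYP/def2-SVP: in eight of ten or more of these steps the sum lay within 0.6 kcal/mol of the barrier at B3LYP-D3(BJ)/def2-SVP; on a next step of the class allow for as much. On this step itself 78.2 kcal/mol with the median added gives 77.6 kcal/mol, 0.7 kcal/mol from the 78.3 kcal/mol at B3LYP-D3(BJ)/def2-SVP: outside that allowance; without the median added the miss is 0.1 kcal/mol; this step is one of the 89 steps counted.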